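A: Here is the step, a ketone meeting an iridium hydride complex: `CN([C@H]1CCc2ccccc21)[C@H]1CC[C:1](=[O:5])c2ccccc21.[IrH+:7]<-1<-2<-3<-4<-5([N:6](S(=O)(c6ccc(C)cc6)=O)CC[NH2:4]5)<-[c]5(C)[c]4([c-]1(C)[c]3(C)[c]25C)C>>CN([C@H]1CCc2ccccc21)[C@H]1CC[C@H:1]([OH:5])c2ccccc21.[Ir+:7]<-1<-2<-3<-45(<-[c]6([c]4(C)[c]1(C)[c]3([c-]26C)C)C)[N:6](CC[NH:4]5)S(=O)(=O)c1ccc(C)cc1`

B: As drawn, C1-H7 and O5-H4 form, and Ir7-H7 and N4-H4 break.

A: What happens here is a transfer of two hydrogens, one from iridium and one from nitrogen, to a carbonyl group.

B: The ketone carbon C1 belongs to a ring fused to a benzene ring, and H4 sits on N4. What does Ir7 carry?

A: It carries the hydride H7, and N4 and N6 belong to one chelate ring with the metal. The ligands of Ir7 at the start include pentamethylcyclopentadienyl and a tosylated ethylenediamine. The charges drawn on the metal and on its ring cancel, and the complex is neutral.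

B: And the partners?

A: The two drawn molecules form a single complex at the start and at the end. The energies and structures were taken from a neural network potential, OrbMol v2.

B: What did the forecast say?

A: The forecaster saw the drawing, the kind of step, the method and a note on the starting form, and no number. The forecaster reasoned that the electron-rich methylated ring made the hydride strongly donating, so H7 should leave Ir7 readily for the electrophilic carbon C1. It took the tosyl group to draw electrons through N6, which kept the metal from growing too electron-rich and acidified H4 on N4. It pictured a concerted but uneven shift through a cyclic array, with the hydride leading, the proton lagging on its way from N4 to O5, and a strong hydrogen bond present from the start. Conjugation of the ketone with the fused aromatic ring cost some electrophilicity, it judged, while the bulky amine substituent stayed too remote from C1 to act beyond dispersion contact and facial preference. It thought that charge separation in the gas phase was partly offset by the proton bridge, which suggested a modest barrier. The amido metal centre of the product gained from nitrogen donation but lost the strong metal-hydride bond, so it took the step to be mildly uphill, with a somewhat late saddle point.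

B: What did the calculation find for the hydride?

A: At the transition state the hydride lies nearer to carbon than to the metal but still bridges both, and the proton is on the move. C1-H7 is 1.25 Å at the transition state and 1.10 Å after the step. Before the step Ir7-H7 is 1.60 Å, at the transition state 1.93 Å. The angle Ir7-H7-C1 is 155° in the transition state.

B: And the proton?

A: N4-H4 runs from 1.02 Å before the step to 1.17 Å at the transition state. O5-H4 is 0.98 Å after the step. The saddle-point length of O5-H4 is left out, as the method fixes it less well.

B: What of the ketone bond and the chelate?

A: Before the step O5-C1 is 1.22 Å, at the transition state 1.32 Å, after the step 1.41 Å. Ir7-N4 runs from 2.15 Å before the step to 2.09 Å at the saddle and to 1.99 Å after the step. Ir7-N6 is 2.12 Å before the step, 2.09 Å in the transition structure and 2.01 Å after the step.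

B: And the energies?

A: OrbMol v2 approximates ωB97M-V/def2-TZVPD, and a small network taught at this level on similar steps corrected the electronic energies. Electronic energies hold no zero-point energy, and a hydrogen moves in this step. The scale is gas-phase electronic energy, from the starting form. The calculation gives a barrier of 24.3 kcal/mol. The start is one located arrangement of the partners, in one conformer, which need not be the lowest. The second minimum sits 9.9 kcal/mol above the first. From there the alcohol complex faces a return barrier of 14.4 kcal/mol.

B: How did the forecast fare?

A: On the barrier the forecaster gave 12.0 kcal/mol, which is 12.3 kcal/mol too low. The forecast of 4.0 kcal/mol for end minus start turned out 5.9 kcal/mol too low. For C1-H7 at the transition state the guess came to 1.50 Å, 0.25 Å too long. The guess for Ir7-H7 at the transition state, 1.72 Å, turned out 0.21 Å too short.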